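Notes to self on the closure `C/[N:9]=[C:8](O)\[CH:4]=[CH:3]\O>>C[N:9]1[C:8](O)=[CH:4][CH:3]1O`. The forecaster could see the two structures, the list of bonds that change, and the level and medium that would be used. It could see no energy, no length and no bond order from the calculation.

What the drawing says. The open reactant `C/[N:9]=[C:8](O)\[CH:4]=[CH:3]\O` is a chain of four reacting atoms, N9, C8, C4 and C3. N9 carries a methyl group, and C8 and C3 each carry a hydroxyl group. The two ends of the chain meet: C3-N9 forms. C3-C4 drops to a single bond. C8-C4 rises to a double bond. C8-N9 drops to a single bond. The product `CN1C(O)=CC1O` is a ring of four atoms, and the reacting atoms make a ring of four at the transition state as well.

Now the forecast. The forecaster reasoned that closing a chain of four atoms onto so small a ring should be hard. It reasoned that the ends of the chain would have to twist until their orbitals could overlap end to end. The forecaster thought the open chain would give up its conjugation on closing, and it expected a costly product. The forecaster judged that neither hydroxyl group would help the closure. From all this it expected a high climb. The forecaster argued that a costly product should put the transition state on the product side, so it guessed a late one. For the new bond it expected a distance somewhat beyond a full bond but inside mere contact.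

Then the calculation. On the course of the path, the path has a single stage. For the geometry of the saddle point the calculation gives a C3-N9 distance of 2.14 Å at the transition state, to be set beside a C3-N9 distance of 1.53 Å at the product end of the path. A note on terms: by bond order is meant the Wiberg bond order in the IAO basis, by charge the IAO charge, at B3LYP-D3(BJ)/def2-SVP. The calculation gives a C3-N9 bond order of 0.44 at the transition state, and C3-N9 has covered 47% of the way to its product bond order. Around the rest of the ring it gives a C3-C4 bond order of 1.24, a C8-C4 bond order of 1.45 and a C8-N9 bond order of 1.28. The charges at the two ends of the chain start as a charge of 0.11 e on C3 at the reactant end of the path and a charge of -0.37 e on N9. At the saddle point the calculation gives a charge of 0.18 e on C3 at the transition state and a charge of -0.41 e on N9.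

Energies come next, and one convention covers them: what follows is electronic energy at ωB97M-V/def2-TZVP on geometries from B3LYP-D3(BJ)/def2-SVP in the gas phase wherever nothing else is named, with each barrier counted from the minimum at the reactant end of the path. The calculation gives a barrier of 47.9 kcal/mol in electronic energy above the minimum at the reactant end of the path at ωB97M-V/def2-TZVP//B3LYP-D3(BJ)/def2-SVP in the gas phase. For the whole step it gives a reaction energy of 21.7 kcal/mol in electronic energy between the minima at the two ends of the path at ωB97M-V/def2-TZVP//B3LYP-D3(BJ)/def2-SVP in the gas phase.

Verdicts, item by item. On the height: the blind forecast of 44.0 kcal/mol for the barrier in electronic energy above the minimum at the reactant end of the path at ωB97M-V/def2-TZVP//B3LYP-D3(BJ)/def2-SVP in the gas phase came out 3.9 kcal/mol too low. On the new bond: the blind forecast of 2.05 Å for C3-N9 at the transition state came out 0.09 Å too short, which counts as a hit. On the place of the saddle point along the path: the blind forecast that the transition state would be late does not hold: the transition state is central.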